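`C1COC([CH:6]=[O+:3][BH3-:9])O1`

What sits on the atoms that react? C6 carries one hydrogen of its own and a ring carbon, and a double bond joins it to O3. O3 has B9 as its other neighbour and bears a formal positive charge. B9 bears a formal negative charge and carries three hydrogens, and H9 is one of them.

What is the group next to C6? It is a dioxolane ring. This ring has five atoms: two oxygens, two methylene carbons and one carbon that lies between the two oxygens. That last carbon also carries a hydrogen and the side chain. Each ring oxygen therefore stands two bonds away from C6, and no ring atom is bonded to O3, B9 or H9.

What does the whole change look like as drawn? The reaction is `C1COC([CH:6]=[O+:3][BH3-:9])O1>>C1COC([CH2:6][O:3][BH2:9])O1`.

As drawn, from left to right, this step is a hydride shift from boron to carbon in the Lewis adduct of a borane and a carbonyl compound.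

Which bonds change? The B9-H9 bond breaks, and the new bond H9-C6 forms in the same step. C6-O3 drops to a single bond. B9-O3 is drawn as a single bond on both sides of the arrow. The chain B9, O3, C6 stays in one piece, and H9 moves from one end of this chain to the other.

What do the reacting atoms carry in the product? C6 now carries two hydrogens, the former H9 and the one it had from the start, along with the ring carbon and O3. O3 has two single bonds, one to C6 and one to B9, and its formal charge is gone. B9 carries two hydrogens and O3, and its formal charge is gone too. The product is drawn with no formal charges at all.

What stays as it was? The dioxolane ring is drawn the same on both sides, and the bond between the ring and C6 stays in place. The two hydrogens that remain on B9 stay there, and the hydrogen that C6 had from the start stays on C6.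

How far a bond has come means the share that it has made of its change in Wiberg bond order between the path's two ends; energies are electronic, at B3LYP-D3(BJ)/def2-SVP, in the gas phase, counted from the minimum at the reactant end of the path. This step's barrier is 14.9 kcal/mol and its reaction energy -44.7 kcal/mol. The saddle point in numbers: H9-C6 2.08 Å (bond order 0.06) and B9-H9 1.24 Å (bond order 0.87).

The 180 steps of its class, computed alike, have a median of 11% for how far the two forming and breaking bonds have come at the saddle point, and eight of ten lie between 4% and 14%; here it is 6% on the mean: this step lies inside that span. Cut in two at their median reaction energy, -37.6 kcal/mol, these steps part so: the more downhill half has its saddle points at a median of 12%, the other half at 9%: 3 points apart, the more downhill half the further along, but step by step the tie is weak (a correlation of -0.23 between reaction energy and progress; short of -0.50): in this class the two halves do not part clearly; this step is of the more downhill half. Taken class by class, 154 classes computed alike: the classes' saddle points lie at a median of 26% in the third with the most downhill median reaction energies (-108.0 kcal/mol to -35.0 kcal/mol), 39% in the middle third, 51% in the third at the uphill end (-10.0 kcal/mol to +38.3 kcal/mol); this step's class, at -37.6 kcal/mol, belongs to the first third; for related steps textbooks know this direction, the more downhill the earlier the saddle point, as the Hammond postulate; inside this step's own class, as said, the halves do not show it. Eight of ten or more of the steps of this step's class keep within 7 points of its median; allow for as much on a next step of the class.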